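Bonds to make and to break, by atom label, for this one: `Fc1ccccc1[C:5]#[N+:1][S-:7].C[C:2]#[C:8]Br>>C[c:2]1[s:7][n:1][c:5](-c2ccccc2F)[c:8]1Br`. The step drawn here, read from left to right, is a 1,3-dipolar cycloaddition of a nitrile sulfide to an alkyne.

Two bonds form: C5-C8 and S7-C2. None breaks outright. C5-N1 and C8-C2 are each drawn triple on the left, and each stays on the right as a bond of the ring.

One molecule, `Fc1ccccc1[C:5]#[N+:1][S-:7]`, is the nitrile sulfide: a chain of three atoms, C5, N1 and S7, with a triple bond from C5 to N1, a formal plus charge on N1 and a formal minus charge on S7. The end carbon C5 carries an aryl group, a phenyl ring with fluorine on the ring carbon next to the one attached to C5. The other end, S7, carries no further group.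

The other molecule, `C[C:2]#[C:8]Br`, is the alkyne. Its triple bond joins C2 and C8; C2 carries a methyl group and C8 carries a bromine atom, and neither of these two carbons has a hydrogen. The ends of the three-atom chain pair with the alkyne carbons like this: the aryl-bearing C5 meets the bromine-bearing C8, and S7 meets the methyl-bearing C2. The aryl ring, the methyl group and the bromine atom stay attached to the same carbons throughout, and none of their bonds is among the changes.

The product, `C[c:2]1[s:7][n:1][c:5](-c2ccccc2F)[c:8]1Br`, has a new five-membered ring of S7, N1, C5, C8 and C2, drawn with no formal charges. S7 is now bonded to both N1 and C2, and C8 bears the bromine as well as its new bond to C5.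

In this class two molecules meet at the saddle point; level, geometries and harmonic frequencies: B3LYP-D3(BJ)/def2-SVP, gas phase; both barriers count from the separated molecules. Vibrations keep half a quantum each even at absolute zero: the zero-point energy; its change on the way to the saddle point goes into the barrier. The barrier goes from 8.8 kcal/mol in electronic energy to 9.3 kcal/mol with zero-point energy: by +0.5 kcal/mol. Over 337 counted reactions of the class: a median of +0.5 kcal/mol, +0.3 kcal/mol to +0.8 kcal/mol for four in five. Among these reactions a correction of +0.5 kcal/mol brought the electronic barrier to the one with zero-point energy, within a margin of 0.3 kcal/mol, in at least four cases in five. Here: 9.3 kcal/mol by the sum, 9.3 kcal/mol by the calculation: 0.0 kcal/mol apart, inside the margin.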